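`Fc1cccc(-c2cccc[c:7]2[N+:4]#[C-:6])c1`

On ring carbon C7 of the reactant sits an isocyano group, bound through its nitrogen N4, and the ring carbon next to C7 bears a second benzene ring with one fluorine, meta to the bond that links the two rings: `Fc1cccc(-c2cccc[c:7]2[N+:4]#[C-:6])c1>>Fc1cccc(-c2cccc[c:7]2[C:6]#[N:4])c1`. The step drawn here, read from left to right, is a rearrangement of an isocyanide to a nitrile.

The reactant is a biaryl: two six-membered benzene rings joined by a single carbon-carbon bond. One ring carries the fluorine as its sole further substituent; the other carries the isocyano group ortho to the link. Within that group N4 is bonded to two atoms, the ring carbon C7 and the terminal carbon C6. The drawing gives N4 a formal positive charge and C6 a formal negative charge, and the molecule as a whole is neutral. N4 and C6 are joined by a triple bond, and C6 has no other bond in the reactant. C7 bears no hydrogen; its ring neighbours are the carbon that carries the fluorophenyl group and a carbon bearing hydrogen. Between the labelled atoms, one bond breaks and one forms: C7-N4 breaks, and C7-C6 forms. The triple bond between N4 and C6 stands on both sides of the arrow. The link between the rings, the carbon-fluorine bond and the ring bonds are also drawn alike on both sides, and reactant and product are isomers. The new bond in the product is C7-C6: C7 now bears the cyano group through C6, C6 is bonded to C7 and N4, and N4 is a terminal atom, free of formal charge, as C6 is.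

Counted from the reactant at its lowest located minimum; in this class one molecule passes through the saddle point; all at B3LYP-D3(BJ)/def2-SVP, geometries and harmonic frequencies too, as an ideal gas at 298.15 K and 1 atm. A Gibbs free energy of activation adds to the electronic barrier the changes in zero-point energy, thermal enthalpy and, times minus the temperature, entropy. This reaction's barrier: 42.2 kcal/mol in electronic energy, 40.9 kcal/mol in free energy; the correction is -1.3 kcal/mol. Four in five of 192 counted reactions of the class show a correction from -1.9 kcal/mol to -1.3 kcal/mol, median -1.5 kcal/mol; here it lies at the upper end of that range. A margin of 0.4 kcal/mol around the electronic barrier less 1.5 kcal/mol took in at least four in five of these reactions: keep it for a further reaction. 42.2 kcal/mol less 1.5 kcal/mol leaves 40.7 kcal/mol; computed: 40.9 kcal/mol; the gap, 0.2 kcal/mol, lies inside the margin.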